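`C[N-:7][N+:5]#[C:3]c1ccc(F)cc1.c1csc([C:1]#[CH:4])c1`

You have two bonds to make here, C3-C4 and N7-C1, and you can find their atoms in the reaction as drawn: `C[N-:7][N+:5]#[C:3]c1ccc(F)cc1.c1csc([C:1]#[CH:4])c1>>C[n:7]1[n:5][c:3](-c2ccc(F)cc2)[cH:4][c:1]1-c1cccs1`. As drawn, from left to right, this step is a 1,3-dipolar cycloaddition of a nitrile imine to an alkyne. What about bonds to break? None breaks outright: C3-N5 and C4-C1 are triple bonds on the left and double bonds on the right. Now, what are the two molecules? One is the nitrile imine, with the chain C3, N5, N7. C3 carries a phenyl ring with a fluorine para to it and is triple-bonded to N5, which has a formal positive charge. N7 has a formal negative charge and carries a methyl group. The other is a terminal alkyne: C4 carries the hydrogen, and C1 carries a thiophene ring, joined through the ring carbon next to sulfur. Which end of the alkyne meets which end of the nitrile imine? C4 goes to C3, and C1 goes to N7. What is new in the product? You now have a pyrazole ring of five atoms, closed by those two new bonds, and the formal charges are gone. In that ring N7 bears the methyl group, C3 the fluorophenyl ring, C4 the hydrogen and C1 the thiophene ring.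

Gas phase, electronic energies, barriers from the separated molecules; the geometries come from B3LYP-D3(BJ)/def2-SVP. At B3LYP-D3(BJ)/def2-SVP this step's barrier is 2.3 kcal/mol, at B3LYP-D3(BJ)/def2-TZVP 5.2 kcal/mol: a move by +2.9 kcal/mol. Among the 112 steps of its class computed alike the median move is +2.5 kcal/mol; between +2.0 kcal/mol and +3.6 kcal/mol lie eight of ten: this step lies inside that span. The barrier at B3LYP-D3(BJ)/def2-TZVP of a next step computed alike is estimated by its barrier at B3LYP-D3(BJ)/def2-SVP with the class's median added, give or take 1.1 kcal/mol: it held in eight of ten or more of these steps. Left as it stands, this step's 2.3 kcal/mol at B3LYP-D3(BJ)/def2-SVP lies 2.9 kcal/mol from its barrier at B3LYP-D3(BJ)/def2-TZVP; the class's median added gives a sum of 4.8 kcal/mol, 0.4 kcal/mol away: within the allowance. This step is not among the 112 steps counted.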